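`N#CC[N:3]=[N+:9]=[N-:1].c1cc(C[C:7]#[CH:6])co1>>N#CC[n:3]1[n:9][n:1][cH:6][c:7]1Cc1ccoc1`

`C[Si](C)(C)[N:3]=[N+:9]=[N-:1].c1cc(C[C:7]#[CH:6])co1>>C[Si](C)(C)[n:3]1[n:9][n:1][cH:6][c:7]1Cc1ccoc1`

One class holds both reactions shown: taken from left to right as drawn, either one is a 1,3-dipolar cycloaddition of an azide to an alkyne.

The one change between the cyanomethyl member and the trimethylsilyl member is the group on N3: a cyanomethyl group in one, a trimethylsilyl group in the other. On the left-hand side of each reaction stand two molecules, an organic azide and an alkyne. The azide is the chain N3, N9, N1, with a positive formal charge on N9 and a negative one on N1. The alkyne has its triple bond between C7 and C6: C6 is the end carbon and carries a hydrogen, and C7 is tied through a methylene link to a furan ring. On the right-hand side of each stands one molecule, a triazole with a five-membered ring of N3, N9, N1, C6 and C7, and the formal charges are gone. In both members the right-hand side has two bonds that the left-hand side lacks: N3-C7 and N1-C6. The triple bond and the two double bonds of the azide chain are gone too, and ring bonds now link those same atoms. In the cyanomethyl member a methylene carbon bearing the cyano group is bonded directly to N3. In the trimethylsilyl member a silicon atom bearing three methyl groups is bonded directly to N3. On the left-hand side the group sits on the end of the azide chain. On the right-hand side it sits on ring atom N3, an atom whose bonds change, next to C7, which carries the methylene link to the furan.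

For both members the reaction energy is taken between the separate, relaxed molecules of the two sides, right-hand side less left-hand side; only the level changes; the reaction energies stay electronic and in the gas phase; lower means further towards the negative; at 1.0 kcal/mol or less apart, two reaction energies are too close to call; the four numbers rest on the structures optimised at B3LYP-D3(BJ)/def2-SVP. For the reaction energy at B3LYP/def2-SVP the calculation returns -70.1 kcal/mol for the cyanomethyl member and -58.4 kcal/mol for the trimethylsilyl member: a difference of 11.7 kcal/mol, and the cyanomethyl member lies lower. Taken at B3LYP-D3(BJ)/def2-SVP, the reaction energy is -78.9 kcal/mol in the cyanomethyl member's case and -69.3 kcal/mol in the trimethylsilyl member's; the two differ by 9.6 kcal/mol, with the cyanomethyl member the lower. On paper, the trimethylsilyl member's reaction forwards and the cyanomethyl member's backwards add up to an exchange, whose energy is the trimethylsilyl member's reaction energy less the cyanomethyl member's. The cyanomethyl member's reaction energy shifts by -8.8 kcal/mol between B3LYP/def2-SVP and B3LYP-D3(BJ)/def2-SVP; the trimethylsilyl member's shifts by -10.9 kcal/mol; with its sign, the difference is +11.7 kcal/mol before and +9.6 kcal/mol after the change, 2.1 kcal/mol apart. For 697 counted pairs from 504 reactions of the class, a reaction energy shifts by 6.4 kcal/mol in the median, a difference by 0.5 kcal/mol (sizes only); eight in ten differences change by 1.0 kcal/mol at most; 446 pairs can be ranked at B3LYP/def2-SVP, and at B3LYP-D3(BJ)/def2-SVP the ranking is unchanged in 388, reversed in 4 and lost, as too close, in 54; the pairs counted for the class include this pair. Given a further pair from this class, take the difference as it stands at B3LYP/def2-SVP and use that value at B3LYP-D3(BJ)/def2-SVP: eight pairs out of ten stay within 1.0 kcal/mol; the lower member stays the lower in 388 of 446 pairs that can be ranked; for a single reaction energy the median shift is 6.4 kcal/mol: at least twice a difference's 0.5 kcal/mol; the accuracy of either level is not what these counts test. The rule, applied to this pair, misses by 2.1 kcal/mol, outside the 1.0 kcal/mol allowed; the ranking is the same both times: the cyanomethyl member lies lower at B3LYP/def2-SVP and at B3LYP-D3(BJ)/def2-SVP.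

How often such an estimate holds was counted on some computed cases of the class; for further cases it may hold less often.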